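`FC(F)(F)[C:9]#[CH:5].Cl[B:8](Cl)[Cl:2]>>FC(F)(F)/[C:9](=[CH:5]/[B:8](Cl)Cl)[Cl:2]`

`C[C:9]#[CH:5].Cl[B:8](Cl)[Cl:2]>>C/[C:9](=[CH:5]/[B:8](Cl)Cl)[Cl:2]`

The two reactions shown share their class: either one, taken from left to right as drawn, is a haloboration of an alkyne, boron and the halogen adding to one side over four centres.

Both reactions use the same reagent, boron trichloride, and make the same bond changes. On the left-hand side of each stand two separate molecules: that boron compound, with B8 carrying three chlorines, one of them Cl2, and an alkyne whose end carbon C5 carries a hydrogen and whose inner carbon C9 carries the group. On the right-hand side of each stands one molecule, an alkene. Two bonds are new there, C5-B8 and C9-Cl2, and B8-Cl2 is gone. C5-C9 is drawn triple on the left-hand side and double on the right-hand side. Boron now sits on C5 with its two remaining chlorines, and the drawn double bond has Cl2 and B8 on one side of it. The one change from member to member is the group on C9: the trifluoromethyl member carries a trifluoromethyl group there, the methyl member a methyl group. On the left-hand side that group sits on C9, an atom whose bonds change, next to C5. On the right-hand side it sits on that same atom, now beside Cl2 and across the double bond from B8.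

The four reaction energies are electronic energies, computed at B3LYP-D3(BJ)/def2-SVP; a difference of 1.0 kcal/mol or less is too close to call; above that, the lower reaction energy is the more negative or less positive one; for both members the reaction energy is taken between the separate, relaxed molecules of the two sides, right-hand side less left-hand side; the same structures, those optimised in the gas phase, are used in both media.

In the gas phase, -25.0 kcal/mol is computed as the reaction energy of the trifluoromethyl member, -22.7 kcal/mol as that of the methyl member: the trifluoromethyl member is lower in reaction energy by 2.3 kcal/mol.

For the reaction energy in a conductor-like polarizable continuum model of toluene the calculation returns -24.3 kcal/mol for the trifluoromethyl member and -22.1 kcal/mol for the methyl member; the two differ by 2.2 kcal/mol, with the trifluoromethyl member the lower.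

The difference, the methyl member's reaction energy less the trifluoromethyl member's, is itself a reaction energy: that of a formal exchange, the methyl member's reaction run forwards and the trifluoromethyl member's run backwards.

From the gas phase to the conductor-like model of toluene, +0.7 kcal/mol is the shift of the trifluoromethyl member's reaction energy and +0.6 kcal/mol that of the methyl member's; with its sign, the difference is +2.3 kcal/mol before and +2.2 kcal/mol after the change, 0.1 kcal/mol apart.

Within the class (33 counted pairs from 38 reactions), the median shift of a reaction energy is 0.7 kcal/mol in size, the median change of a difference 0.2 kcal/mol; eight in ten differences change by 0.4 kcal/mol or less; for the 23 pairs that can be ranked in the gas phase, the ranking in the conductor-like model of toluene is the same in 23, reversed in none and too close to call in none; that count includes this pair.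

Given a further pair from this class, the difference in the conductor-like model of toluene can be put equal to the one in the gas phase, a rule that is off by 0.4 kcal/mol or less eight times out of ten; the lower member stays the lower in 23 of 23 pairs that can be ranked; the 0.2 kcal/mol of a difference compares with 0.7 kcal/mol for a reaction energy on its own: at least double; the counts compare one setting with the other and give no verdict on the continuum model.

For this pair the rule is off by 0.1 kcal/mol, a miss within the 0.4 kcal/mol that covers eight pairs in ten; and the trifluoromethyl member keeps the lower reaction energy from the gas phase to the conductor-like model of toluene.

How often such an estimate holds was counted on some computed cases of the class; for further cases it may hold less often.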